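Ethyl member: `CCc1ccc[n:3][c:2]1[N:8]=[N+:4]=[N-:1]>>CCc1ccc[n:3]2[c:2]1[n:8][n:4][n:1]2`

Trifluoromethyl member: `FC(F)(F)c1ccc[n:3][c:2]1[N:8]=[N+:4]=[N-:1]>>FC(F)(F)c1ccc[n:3]2[n:1][n:4][n:8][c:2]12`

As drawn, from left to right, either reaction is an azide-tetrazole ring closure.

One group separates the two: the ethyl member carries an ethyl group where the trifluoromethyl member carries a trifluoromethyl group. The rest of the drawing is shared, and one account does for both. Each starting molecule is a pyridine with an azide chain on the ring carbon C2, which is bonded to the ring nitrogen N3. The chain runs from C2 to N8, then N4, then the terminal N1. As drawn, N4 has a formal plus charge and N1 a formal minus charge. One new bond forms, N3-N1, and no bond breaks as drawn. C2-N8, a single bond in the azide, gains double-bond character. N4-N1, drawn double in the azide, becomes a bond of the new ring. The closure makes a five-membered ring. Its atoms are N3, N1, N4, N8 and C2, and it shares N3 and C2 with the six-membered ring. The products carry no formal charges. The changed group stands on the ring carbon bonded to C2, the neighbour of C2 other than N3. No bond to that carbon forms or breaks, and the group stays outside the new ring. Each product is a tetrazole fused to the six-membered ring, with the group on that same carbon.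

For either member a barrier is the height above the reactant at its lowest located minimum; which barrier is the lower is said only for gaps over 1.0 kcal/mol; electronic energy and the level B3LYP-D3(BJ)/def2-SVP hold for every barrier here; the geometries come from the gas phase for both media.

In the gas phase the barrier is 19.5 kcal/mol for the ethyl member and 21.0 kcal/mol for the trifluoromethyl member, a gap of 1.5 kcal/mol with the ethyl member as the lower.

In a conductor-like polarizable continuum model of acetonitrile one finds a barrier of 18.5 kcal/mol for the ethyl member and of 19.2 kcal/mol for the trifluoromethyl member: the two lie 0.7 kcal/mol apart, too close to call.

With the change of medium the ethyl member's barrier moves by -1.0 kcal/mol and the trifluoromethyl member's by -1.8 kcal/mol; the trifluoromethyl member's barrier less the ethyl member's makes a gap of +1.5 kcal/mol before the change and of +0.7 kcal/mol after, a move of 0.8 kcal/mol.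

For the 424 pairs counted in this class, which 368 reactions make up, a gap moves by 0.3 kcal/mol in the median where a barrier moves by 1.0 kcal/mol (sizes alone), and by 0.5 kcal/mol or less in eight pairs of ten; the order that is called in the gas phase, in 82 pairs, stands in the conductor-like model of acetonitrile in 59, is turned round in none and is too close to call in 23; the count holds this pair too.

As for a further pair of this class, the gap in the gas phase stands for the gap in the conductor-like model of acetonitrile, give or take 0.5 kcal/mol in eight cases of ten; the barriers themselves move at least twice as far: 1.0 kcal/mol in the median against 0.3 kcal/mol; the 0.5 kcal/mol comes from the spread of the gaps' moves and holds nothing of the error of the continuum model.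

This pair's own move of the gap, 0.8 kcal/mol, lies beyond the 0.5 kcal/mol of eight in ten; the pair's order, called in the gas phase, comes too close to call in the conductor-like model of acetonitrile.

How often such an estimate holds was counted on some computed cases of the class; for further cases it may hold less often.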